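Start with the groups on the reacting atoms of this reaction: `C[c:9]1[n:11][cH:2][cH:6][n:5][n:4]1.C[C:1](C)=[CH2:3]>>C[C@:9]12[N:11]=[CH:2][C@H:6]([N:5]=[N:4]1)[C:1](C)(C)[CH2:3]2`. The step drawn here, read from left to right, is a Diels-Alder reaction of an azine with an alkene.

The azine, `C[c:9]1[n:11][cH:2][cH:6][n:5][n:4]1`, is a six-membered ring of three nitrogens and three carbons. C9 carries the ring's one methyl group and is bonded to N4 and N11. C6, across the ring from C9, carries a hydrogen and is bonded to N5 and C2. C2 also carries a hydrogen and is bonded to N11. The alkene, `[CH2:3]=[C:1](C)C`, has two methyl groups on C1 and no hydrogen there, while its other end, C3, is a methylene end with two hydrogens.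

Two bonds form, and they join the ends of the alkene to the two opposite ring carbons. C9-C3 forms at the ring carbon with the methyl group, and C6-C1 forms at the ring carbon with the hydrogen. C3-C1 drops to a single bond. In the ring, C9-N4, C9-N11, N5-C6 and C2-C6 each drop to a single bond, while N4-N5 rises to a double bond and N11-C2 rises to a double bond. Nothing leaves in this step.

The product, `C[C:1]1(C)[CH2:3][C@@:9]2(C)[N:11]=[CH:2][C@@H:6]1[N:5]=[N:4]2`, is a bicycle with C9 and C6 as its bridgeheads, linked by three two-atom bridges: N4-N5, N11-C2 and the C3-C1 unit from the alkene. C9 now bears its methyl group, N4, N11 and C3. C6 bears its hydrogen, N5, C2 and C1.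

The geometries come from B3LYP-D3(BJ)/def2-SVP; the barriers, electronic energies in the gas phase, count from the separated molecules. At B3LYP/def2-SVP this step's barrier is 28.6 kcal/mol, at B3LYP-D3(BJ)/def2-SVP 17.6 kcal/mol: a move by -11.0 kcal/mol. Its class, 221 steps computed alike, has a median of -10.9 kcal/mol for that change, with eight of ten from -12.2 kcal/mol to -9.5 kcal/mol: this step lies inside that span. Add the class's median to a barrier at B3LYP/def2-SVP: in eight of ten or more of these steps the sum lay within 1.4 kcal/mol of the barrier at B3LYP-D3(BJ)/def2-SVP; on a next step of the class allow for as much. On this step itself 28.6 kcal/mol with the median added gives 17.7 kcal/mol, 0.1 kcal/mol from the 17.6 kcal/mol at B3LYP-D3(BJ)/def2-SVP: within that allowance.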